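`CCO[C:8]1=[C:3](C)[O:6][C:7](=[O:2])[C:10]1=[O:5]`

How far does the barrier of this step differ from one level of theory to another?

Let us start with the molecule, before any energy. The ring has five atoms: C8, C3, O6, C7 and C10. An ethoxy group sits on C8 and a methyl group on C3, and these two carbons share the ring's double bond. O6 links C3 to C7. C7 and C10 are neighbours, and each carries a carbonyl oxygen, O2 on C7 and O5 on C10.

Written with its atom labels, the step is `CCO[C:8]1=[C:3](C)[O:6][C:7](=[O:2])[C:10]1=[O:5]>>CCO[C:8]([C:3](C)=[O:6])=[C:10]=[O:5].[C-:7]#[O+:2]`.

The step drawn here, read from left to right, is a loss of carbon monoxide from a furan-2,3-dione to an alpha-oxoketene.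

Now compare the two sides atom by atom. Two bonds break, O6-C7 and C7-C10, and C7 departs with O2 as a separate molecule, in which C7-O2 rises to a triple bond. O6-C3 rises to a double bond, which leaves a ketone with the methyl group on C3. C8-C3 drops to a single bond. C10-C8 rises to a double bond, and C10 ends up with double bonds to both C8 and O5. The ethoxy group stays on C8 throughout.

Your question needs one more thing from me: a barrier is always a barrier at some level. Here the saddle point and the minima on both sides were optimised at B3LYP-D3(BJ)/def2-SVP, and every other level is a single point on those geometries. The level is B3LYP-D3(BJ)/def2-SVP in the gas phase and the energies are given in electronic energy, unless something else is named; a barrier is counted from the minimum at the reactant end of the path.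

So what is open? How high is the saddle point above the reactant end of the path, how far apart are the two ends, and what does each other level give?

For the geometry's own level, the calculation gives a 33.8 kcal/mol barrier in electronic energy above the minimum at the reactant end of the path at B3LYP-D3(BJ)/def2-SVP in the gas phase. Between the two ends of the path lies a 26.3 kcal/mol reaction energy in electronic energy between the minima at the two ends of the path at B3LYP-D3(BJ)/def2-SVP in the gas phase.

Now the single points, one functional after another, starting with B3LYP/6-31G(d). That single point yields a 32.8 kcal/mol barrier in electronic energy above the minimum at the reactant end of the path at B3LYP/6-31G(d)//B3LYP-D3(BJ)/def2-SVP in the gas phase. For the two ends it has a 25.0 kcal/mol reaction energy in electronic energy between the minima at the two ends of the path at B3LYP/6-31G(d)//B3LYP-D3(BJ)/def2-SVP in the gas phase.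

Keep that basis set and change the functional: what then? The step now has a 34.9 kcal/mol barrier in electronic energy above the minimum at the reactant end of the path at M06-2X/6-31G(d)//B3LYP-D3(BJ)/def2-SVP in the gas phase. Its two ends are separated by a 23.8 kcal/mol reaction energy in electronic energy between the minima at the two ends of the path at M06-2X/6-31G(d)//B3LYP-D3(BJ)/def2-SVP in the gas phase. Set against B3LYP-D3(BJ)/def2-SVP, M06-2X/6-31G(d)//B3LYP-D3(BJ)/def2-SVP raises the barrier, counted from the minimum at the reactant end of the path, by 1.1 kcal/mol, both in electronic energy in the gas phase.

The remaining level differs from that one in both functional and basis set. This single point yields a 33.8 kcal/mol barrier in electronic energy above the minimum at the reactant end of the path at ωB97X-D/6-311+G(d,p)//B3LYP-D3(BJ)/def2-SVP in the gas phase. Beside it stands a 21.1 kcal/mol reaction energy in electronic energy between the minima at the two ends of the path at ωB97X-D/6-311+G(d,p)//B3LYP-D3(BJ)/def2-SVP in the gas phase. Set against B3LYP-D3(BJ)/def2-SVP, ωB97X-D/6-311+G(d,p)//B3LYP-D3(BJ)/def2-SVP moves the barrier, counted from the minimum at the reactant end of the path, by 0.0 kcal/mol, which counts as about the same, both in electronic energy in the gas phase.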